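Here is the step on the board: `CC[C@@H:1]1[CH2:8][C:6](c2ccccc2)=[N:3]1>>CC/[CH:1]=[N:3]/[C:6](c1ccccc1)=[CH2:8]`. C8-C1 breaks. N3-C1 rises to a double bond, C8-C6 rises to a double bond, and C6-N3 drops to a single bond. The atoms stay linked in the chain C1, N3, C6, C8, and no connection appears between atoms that were apart. Our reactant has a four-membered ring carrying two substituents. The ethyl group stands on C1, the phenyl group stands on C6, and C8 is the methylene of the ring. On the right, C8 is a methylene end and C1 still bears the ethyl group. C1 is a stereocentre on the left and is no longer one on the right.

The step drawn here, read from left to right, is a four-electron ring opening of a 1-azetine.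

What do we want to know? How high is the barrier of this step, and counted from where? How far does the number move when we keep the structures and change only the method for the energy? How far does it move when we add a surrounding medium? And where does the path end, relative to its start?

Before we quote a height, we fix our convention: barriers are counted from the reactant at its lowest located minimum; unless something else is named they are given in electronic energy, in the gas phase, at ωB97M-V/def2-TZVP//B3LYP-D3(BJ)/def2-SVP. For this saddle point, the calculation gives a 35.7 kcal/mol barrier in electronic energy above the reactant at its lowest located minimum at ωB97M-V/def2-TZVP//B3LYP-D3(BJ)/def2-SVP in the gas phase.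

Now the starting point. We have one molecule here, with no separate partners to count from, and the minimum at the reactant end of the path is a starting point of its own. Counting from there, we have a 35.7 kcal/mol barrier in electronic energy above the minimum at the reactant end of the path at ωB97M-V/def2-TZVP//B3LYP-D3(BJ)/def2-SVP in the gas phase.

Next, the method for the energy. With the saddle point and the minima on both sides kept as optimised at B3LYP-D3(BJ)/def2-SVP, the barrier in electronic energy above the reactant at its lowest located minimum in the gas phase comes to 33.0 kcal/mol at B3LYP-D3(BJ)/def2-SVP, 37.1 kcal/mol at M06-2X/6-31G(d), 38.2 kcal/mol at ωB97X-D/def2-SVP and 35.7 kcal/mol at ωB97M-V/def2-TZVP. We then set two of these against the level that supplied the geometries. Set against B3LYP-D3(BJ)/def2-SVP, M06-2X/6-31G(d)//B3LYP-D3(BJ)/def2-SVP raises the barrier, counted from the reactant at its lowest located minimum, by 4.1 kcal/mol, both in electronic energy in the gas phase. Set against B3LYP-D3(BJ)/def2-SVP, ωB97X-D/def2-SVP//B3LYP-D3(BJ)/def2-SVP raises the barrier, counted from the reactant at its lowest located minimum, by 5.3 kcal/mol, both in electronic energy in the gas phase.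

Last comes the surrounding medium. Going from the gas phase to a conductor-like polarizable continuum model of acetonitrile at B3LYP-D3(BJ)/def2-SVP, in electronic energy, moves the barrier, counted from the reactant at its lowest located minimum, by 0.2 kcal/mol, which counts as about the same; going from the gas phase to the SMD (solvation model based on density) continuum model of acetonitrile at B3LYP-D3(BJ)/def2-SVP, in electronic energy, moves the barrier, counted from the reactant at its lowest located minimum, by 0.9 kcal/mol, which counts as about the same. The second solvent comes next. Going from the gas phase to a conductor-like polarizable continuum model of toluene at B3LYP-D3(BJ)/def2-SVP, in electronic energy, moves the barrier, counted from the reactant at its lowest located minimum, by 0.1 kcal/mol, which counts as about the same; going from the gas phase to the SMD (solvation model based on density) continuum model of toluene at B3LYP-D3(BJ)/def2-SVP, in electronic energy, moves the barrier, counted from the reactant at its lowest located minimum, by 0.7 kcal/mol, which counts as about the same.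

Where does the step lead? The step shows a -3.4 kcal/mol reaction energy in electronic energy between the minima at the two ends of the path at B3LYP-D3(BJ)/def2-SVP in the gas phase. The step also shows a 0.3 kcal/mol reaction energy in electronic energy between the minima at the two ends of the path at ωB97M-V/def2-TZVP//B3LYP-D3(BJ)/def2-SVP in the gas phase.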